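Cyclopropyl member: `CC[C@H:8]([CH2:7]C1CC1)[N+:6](C)(C)[O-:9]>>CC/[CH:8]=[CH:7]/C1CC1.C[N:6](C)[OH:9]`

Trifluoromethyl member: `CC[C@H:8]([CH2:7]C(F)(F)F)[N+:6](C)(C)[O-:9]>>CC/[CH:8]=[CH:7]/C(F)(F)F.C[N:6](C)[OH:9]`

The two reactions drawn here belong to one class: read from left to right, each is a Cope elimination.

One thing differs between the two structures: the group on C7. In the cyclopropyl member that group is a three-membered carbon ring, bonded through one ring carbon; in the trifluoromethyl member it is a carbon bearing three fluorine atoms. Everything else in the two reactants is alike. Each is a tertiary amine oxide: N6 carries a formal positive charge, two methyl groups, C8 and O9, and O9 carries a formal negative charge. C8 is a stereocentre bearing an ethyl group, one hydrogen, N6 and C7. C7 has two hydrogens, H7 among them, besides the changed group. In both reactions H7 passes from C7 to O9: H7-O9 forms, H7-C7 breaks, C8-N6 breaks, and C7-C8 rises to a double bond. The changed group stands directly on a reacting atom: C7 is the carbon of the breaking bond H7-C7 and one end of the new double bond. Each reaction gives two products: an alkene with the ethyl group on C8 and the changed group on C7, and dimethylhydroxylamine, with the former H7 on O9 and both methyl groups still on N6.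

Gaps of 1.0 kcal/mol or less are left uncalled; for either member a barrier is the height above the reactant at its lowest located minimum; the energies at both levels rest on the geometries optimised at B3LYP-D3(BJ)/def2-SVP; electronic energy and the gas phase apply to every barrier here.

At M06-2X/def2-TZVP the calculation gives 26.8 kcal/mol for the cyclopropyl member and 21.6 kcal/mol for the trifluoromethyl member: the two lie 5.2 kcal/mol apart, and the trifluoromethyl member has the lower barrier.

At ωB97M-V/def2-TZVP, the cyclopropyl member has a barrier of 25.8 kcal/mol and the trifluoromethyl member one of 20.7 kcal/mol, a gap of 5.1 kcal/mol with the trifluoromethyl member as the lower.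

The barriers move by -1.0 kcal/mol for the cyclopropyl member and by -0.9 kcal/mol for the trifluoromethyl member between M06-2X/def2-TZVP and ωB97M-V/def2-TZVP; the gap, the trifluoromethyl member's barrier less the cyclopropyl member's, goes from -5.2 kcal/mol to -5.1 kcal/mol: a move of 0.1 kcal/mol.

Taking the counted pairs of the class together, 64 pairs of 80 reactions, a gap moves by 0.3 kcal/mol in the median where a barrier moves by 0.7 kcal/mol (sizes alone), and by 0.7 kcal/mol or less in eight pairs of ten; of the 48 pairs with a called gap at M06-2X/def2-TZVP the order is the same at ωB97M-V/def2-TZVP for 45, the other way round for none and too close to call for 3; this pair is among those counted.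

Should a further pair of this class come up, the gap at M06-2X/def2-TZVP carries over to ωB97M-V/def2-TZVP as it is, within 0.7 kcal/mol in eight cases of ten; a barrier by itself moves by 0.7 kcal/mol in the median, at least twice as far as a gap (0.3 kcal/mol); these numbers leave aside how near either level comes to the truth.

Worked on this pair: a move of 0.1 kcal/mol, within the allowance of 0.7 kcal/mol; the order of the two holds, with the trifluoromethyl member the lower at M06-2X/def2-TZVP as at ωB97M-V/def2-TZVP.

How often such an estimate holds was counted on some computed cases of the class; for further cases it may hold less often.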